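`C(/c1ccc2c(c1)cc([nH]2)-c1cccc([c:2]1[O-:1])N1CCCCC1)(N)=N/[H].[Br:4][CH2:3]C=C`

O1-C3 has to form and C3-Br4 has to break; these are the two bonds made and broken in `C(/c1ccc2c(c1)cc([nH]2)-c1cccc([c:2]1[O-:1])N1CCCCC1)(N)=N/[H].[Br:4][CH2:3]C=C>>c1([c:2]([O:1][CH2:3]C=C)c(N2CCCCC2)ccc1)-c1[nH]c2c(cc(/C(N)=N\[H])cc2)c1.[Br-:4]`. In kind, the step is a displacement of halide from an alkyl halide by an aryloxide.

What sits on the reacting atoms? O1 is the formally negative oxygen of the substrate, bonded to the ring carbon C2. C2 stands in a benzene ring between two substituted ring carbons: one carries the nitrogen of a piperidine ring, the other carries an indole, and the benzo ring of that indole bears the amidine group. C3 is the methylene carbon of the allyl bromide: it holds Br4 and sits next to the vinyl group. In the products O1 is an ether oxygen bonded to C2 and C3, and Br4 stands alone as bromide.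

Open questions. How long are O1-C3 and C3-Br4 in the transition state, and what are their bond orders? How straight is the line through O1, C3 and Br4? Which partner gives up charge? How high is the barrier?

A note for later: bond orders (Wiberg) and charges stem from GFN2-xTB.

Reference lengths come from the two sides of the step: the computation finds C3-Br4 measuring 1.98 Å in the path's first minimum and O1-C3 at 1.46 Å in the path's last minimum. The saddle point shows 2.03 Å for O1-C3 and 2.52 Å for C3-Br4 at the saddle point. For the same structure I note O1-C3 with a bond order of 0.32 and C3-Br4 with a bond order of 0.42. On the ring side of O1 there is C2-O1 with a bond order of 1.26. The line through the three reacting atoms comes out as O1-C3-Br4 at 163° in the transition state.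

Now the charge: the substrate has given up charge at the saddle point, and the allyl bromide has taken up charge at the transition state.

The remaining question is the height, and a note on what the number means: counting starts at the complex of the two partners, in gas-phase free energy (low modes after Grimme, 1 atm and 298 K), except where stated. Energies and coordinates come from OrbMol v2, which is a neural network potential. For this step the computation gives a barrier of 15.7 kcal/mol. The barrier rests on a single starting conformer. The potential mimics ωB97M-V/def2-TZVPD.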